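Take the two molecules as drawn and read off what is attached at each reacting atom: `[CH3:9][OH:1].N#CC[N:5]=[CH2:7]>>[CH2:9]=[O:1].N#CC[NH:5][CH3:7]`. The step drawn here, read from left to right, is an uncatalysed transfer of two hydrogens from an alcohol to an imine.

Which molecule is the alcohol? It is methanol, `[CH3:9][OH:1]`. Its carbon, C9, carries three hydrogens, and one of them is named H9. The rest of C9's substitution is plain: the only heavy atom on it is O1. And O1 carries H1, with C9 as its other neighbour.

And the imine? That is `[CH2:7]=[N:5]CC#N`. Its carbon, C7, is a methylene end: two hydrogens and a double bond to N5, with no other group on it. N5 has one further substituent, a methylene group that bears a cyano group. The cyano group therefore stands two bonds away from N5, and none of its bonds appears among those that change. Neither molecule carries a formal charge.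

What has to happen to the bonds? Look at the methanol side. H9-C9 breaks, and O1-H1 breaks. Now look at the imine side. H9-C7 forms, and H1-N5 forms. You can see how the atoms pair up: H9 is taken from carbon to carbon, H1 from oxygen to nitrogen. C9 and O1 are directly bonded, and C7 and N5 are directly bonded as well, so each molecule gives or takes its two hydrogens at two neighbouring atoms. What of the bonds between those neighbours? C9-O1 rises to a double bond, and C7-N5 drops to a single bond.

What is new in the products? One is formaldehyde, `C=O`, with its carbon-oxygen double bond. The other is the amine `CNCC#N`, whose nitrogen now bears a hydrogen and a methyl group.

Counted from the separated molecules; in this class two molecules meet at the saddle point; all at B3LYP-D3(BJ)/def2-SVP, geometries and harmonic frequencies too, as ideal gases at 298.15 K and 1 atm each. Added here are the changes in zero-point energy and thermal enthalpy and the entropy term, which is minus the temperature times the change in entropy. 19.1 kcal/mol in electronic energy, 29.1 kcal/mol in free energy: a correction of +10.0 kcal/mol. The entropy term alone comes to +12.9 kcal/mol: at the saddle point two molecules move as one unit, and free motion has turned into vibration. In the 76 reactions counted for this class the median correction is +10.6 kcal/mol, four in five from +10.0 kcal/mol to +12.3 kcal/mol; here it lies at the lower end of that range. Among these reactions a correction of +10.6 kcal/mol brought the electronic barrier to the one in free energy, within a margin of 1.7 kcal/mol, in at least four cases in five. Here: 19.1 kcal/mol plus 10.6 kcal/mol makes 29.7 kcal/mol, against 29.1 kcal/mol computed: 0.6 kcal/mol apart, inside the margin. On the same geometries the more reliable ωB97M-V/def2-TZVP gives this step an electronic barrier of 30.2 kcal/mol.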